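`CN(C)C(=O)[C:1](/[CH:6]=[CH:2]\[CH:3]=[CH2:9])=[CH2:5]`

Look at what the drawn chain carries: a dimethylamide group on C1 and only hydrogens on the five other chain carbons. Here it is: `CN(C)C(=O)[C:1](/[CH:6]=[CH:2]\[CH:3]=[CH2:9])=[CH2:5]>>CN(C)C(=O)[C:1]1=[CH:6][CH:2]=[CH:3][CH2:9][CH2:5]1`. The step drawn here, read from left to right, is a 6 pi electrocyclic ring closure.

What is the reactant, then? It is an open chain of six carbons, running C5, C1, C6, C2, C3, C9, with three double bonds: C1-C5, C2-C6 and C3-C9. How do those double bonds stand to each other? They alternate with the single bonds C1-C6 and C2-C3. The middle double bond, C2-C6, is drawn cis, with C1 and C3 on the same side of it.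

Which atom carries what? C5 and C9 are the two ends of the chain, and each is a methylene end with two hydrogens. C6, C2 and C3 each bear one hydrogen. C1 bears no hydrogen: its remaining neighbour is the carbonyl carbon of the amide, and that carbon holds the oxygen and a nitrogen with two methyl groups. So the group stands on an inner carbon of the chain, directly next to the end C5. None of the amide's own bonds changes.

What must happen? The two ends meet: C9-C5 forms, the one new bond. C1-C5, C2-C6 and C3-C9 each drop to a single bond, and C1-C6 and C2-C3 each rise to a double bond. The product is a ring of six carbons with two adjacent double bonds, and C5 and C9 are now ring methylene groups, joined to each other.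

Geometries from B3LYP-D3(BJ)/def2-SVP; on them electronic energies in the gas phase, barriers from the reactant at its lowest located minimum. -0.3 kcal/mol: by so much this step's barrier moves from B3LYP/def2-SVP, 25.1 kcal/mol, to B3LYP-D3(BJ)/def2-SVP, 24.8 kcal/mol. The class's own record, 171 steps computed alike: a median move of -1.5 kcal/mol, eight of ten from -3.3 kcal/mol to -1.0 kcal/mol: this step lies over the upper end of that span. For a next step of this class computed alike: add the class's median to the barrier at B3LYP/def2-SVP and allow for 1.8 kcal/mol: so near the sum came to the barrier at B3LYP-D3(BJ)/def2-SVP in eight of ten or more of these steps. For this step the sum is 23.6 kcal/mol and the barrier at B3LYP-D3(BJ)/def2-SVP 24.8 kcal/mol: 1.2 kcal/mol apart, within the allowance.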